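`CC(=O)O[C:4](=[CH2:9])[CH2:2][S@@:6](C)=[O:7]`

Note to self, on what "the barrier" means for this one. The ring: five reacting atoms form it at the transition state, namely C2, C4, C9, O7 and S6. The reaction as drawn is `CC(=O)O[C:4](=[CH2:9])[CH2:2][S@@:6](C)=[O:7]>>CC(=O)O[C:4]([CH2:9][O:7][S:6]C)=[CH2:2]`. As drawn, from left to right, this step is a [2,3]-sigmatropic rearrangement of an allylic sulfoxide or selenoxide (the Mislow-Evans type).

Now read the structures around that ring. In the reactant, C2 is a methylene carbon between S6 and C4. C4 carries the ester oxygen and a double bond to the terminal methylene carbon C9, and S6 holds a methyl group and O7. In the product, O7 is bonded to both C9 and S6, and the methyl group stays on S6. The C9-O7 bond forms and the C2-S6 bond breaks. C4-C2 rises to a double bond, while C9-C4 and S6-O7 each drop to a single bond. C4 keeps the ester oxygen throughout.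

What is open? How high is the saddle point? From which minimum is that height counted? What happens to the number when the same geometries go to other levels? And where does the step end, in energy?

The convention for these notes: unless something else is named, barriers are counted from the reactant at its lowest located minimum and given in electronic energy, in the gas phase, at ωB97M-V/def2-TZVP//B3LYP-D3(BJ)/def2-SVP. The calculation gives the step a barrier of 29.4 kcal/mol above the reactant at its lowest located minimum, in electronic energy at ωB97M-V/def2-TZVP//B3LYP-D3(BJ)/def2-SVP in the gas phase.

Now the starting point. One molecule reacts here, with no partner, and the path has a minimum at its reactant end, a starting point of its own. The same saddle point carries a barrier of 26.4 kcal/mol above the minimum at the reactant end of the path, in electronic energy at ωB97M-V/def2-TZVP//B3LYP-D3(BJ)/def2-SVP in the gas phase.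

Next the level of theory, with the structures left alone. With the saddle point and the minima on both sides kept as optimised at B3LYP-D3(BJ)/def2-SVP, the barrier in electronic energy above the reactant at its lowest located minimum in the gas phase comes to 17.5 kcal/mol at B3LYP-D3(BJ)/def2-SVP, 22.7 kcal/mol at B3LYP-D3(BJ)/def2-TZVP, 26.0 kcal/mol at PBE0-D3(BJ)/def2-TZVP and 29.4 kcal/mol at ωB97M-V/def2-TZVP. Shifts are counted against the level of the geometries themselves. Staying with the same functional, in electronic energy in the gas phase, the change from B3LYP-D3(BJ)/def2-SVP to B3LYP-D3(BJ)/def2-TZVP//B3LYP-D3(BJ)/def2-SVP raises the barrier, counted from the reactant at its lowest located minimum, by 5.2 kcal/mol. With the other functional, in electronic energy in the gas phase, the change from B3LYP-D3(BJ)/def2-SVP to PBE0-D3(BJ)/def2-TZVP//B3LYP-D3(BJ)/def2-SVP raises the barrier, counted from the reactant at its lowest located minimum, by 8.5 kcal/mol.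

Last, where the step leads. The step has a reaction energy of -10.7 kcal/mol between the minima at the two ends of the path, in electronic energy at B3LYP-D3(BJ)/def2-SVP in the gas phase. The step also has a reaction energy of -0.2 kcal/mol between the minima at the two ends of the path, in electronic energy at ωB97M-V/def2-TZVP//B3LYP-D3(BJ)/def2-SVP in the gas phase. By experiment, the equilibrium between an allylic sulfoxide and its sulfenate usually lies on the side of the sulfoxide.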